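`c1ccc([N+:7](=[CH2:2])[O-:4])cc1.FC(F)(F)C[C:6]#[CH:9]`

Let us begin with what sits on the reacting atoms. In one molecule, N7 carries a phenyl ring and the formal positive charge. It is bonded to O4, which holds the formal negative charge, and joined by a double bond to a methylene end, C2. In the other molecule, a triple bond joins C6 and C9. C9 is the terminal carbon with its hydrogen, and C6 bears a methylene group that in turn carries a trifluoromethyl group. We write the whole step on the board: `c1ccc([N+:7](=[CH2:2])[O-:4])cc1.FC(F)(F)C[C:6]#[CH:9]>>FC(F)(F)C[C:6]1=[CH:9][CH2:2][N:7](c2ccccc2)[O:4]1`.

Reading across the arrow, two bonds form, C2-C9 and O4-C6. C2-N7 drops to a single bond, and C9-C6 is drawn triple on the left and double on the right. The product holds a ring of five atoms: C6, C9, C2, N7 and O4. The step drawn here, read from left to right, is a 1,3-dipolar cycloaddition of a nitrone to an alkyne. At the saddle point the reacting atoms form a ring of five atoms.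

The saddle point and the minima on both sides come from an optimisation at B3LYP-D3(BJ)/def2-SVP, and every other level we discuss is a single point on those geometries. Three questions go on the board. How far does each other level shift the barrier on those same structures? How high is the barrier at each level? What becomes of the reaction energy? What follows is electronic energy at B3LYP-D3(BJ)/def2-SVP in the gas phase, with each barrier counted from the separated molecules, wherever nothing else is named.

We go through the levels by name, keeping the two that share a functional side by side. To begin, going from B3LYP-D3(BJ)/def2-SVP to M06-2X/6-31G(d)//B3LYP-D3(BJ)/def2-SVP, in electronic energy in the gas phase, raises the barrier, counted from the separated molecules, by 2.2 kcal/mol. Staying with that name and changing the basis set, going from B3LYP-D3(BJ)/def2-SVP to M06-2X/def2-TZVP//B3LYP-D3(BJ)/def2-SVP, in electronic energy in the gas phase, raises the barrier, counted from the separated molecules, by 5.9 kcal/mol. On to the next name on the board: going from B3LYP-D3(BJ)/def2-SVP to ωB97X-D/def2-SVP//B3LYP-D3(BJ)/def2-SVP, in electronic energy in the gas phase, raises the barrier, counted from the separated molecules, by 2.8 kcal/mol. With its companion basis set, going from B3LYP-D3(BJ)/def2-SVP to ωB97X-D/def2-TZVP//B3LYP-D3(BJ)/def2-SVP, in electronic energy in the gas phase, raises the barrier, counted from the separated molecules, by 6.7 kcal/mol. One level remains, and going from B3LYP-D3(BJ)/def2-SVP to PBE0-D3(BJ)/def2-SVP//B3LYP-D3(BJ)/def2-SVP, in electronic energy in the gas phase, lowers the barrier, counted from the separated molecules, by 1.3 kcal/mol.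

Now the barriers themselves, in the same order. Our starting value for this saddle point is a 3.1 kcal/mol barrier above the separated molecules, in electronic energy at B3LYP-D3(BJ)/def2-SVP in the gas phase. Next on the board we write a 5.3 kcal/mol barrier above the separated molecules, in electronic energy at M06-2X/6-31G(d)//B3LYP-D3(BJ)/def2-SVP in the gas phase. Beside it goes a 9.0 kcal/mol barrier above the separated molecules, in electronic energy at M06-2X/def2-TZVP//B3LYP-D3(BJ)/def2-SVP in the gas phase. The following name brings a 5.9 kcal/mol barrier above the separated molecules, in electronic energy at ωB97X-D/def2-SVP//B3LYP-D3(BJ)/def2-SVP in the gas phase. Its companion carries a 9.8 kcal/mol barrier above the separated molecules, in electronic energy at ωB97X-D/def2-TZVP//B3LYP-D3(BJ)/def2-SVP in the gas phase. The remaining level has two numbers for us, a 1.8 kcal/mol barrier above the separated molecules, in electronic energy at PBE0-D3(BJ)/def2-SVP//B3LYP-D3(BJ)/def2-SVP in the gas phase and an 11.0 kcal/mol barrier above the complex of the two partners, in electronic energy at PBE0-D3(BJ)/def2-SVP//B3LYP-D3(BJ)/def2-SVP in the gas phase. One caution: in a basis of this size each partner borrows the other's basis functions once the two are close, which lowers the complex and the transition state by a few kcal/mol against the separated molecules (basis-set superposition).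

That leaves the two ends of the path, taken level by level in the same order. We start the column with a -57.1 kcal/mol reaction energy between the separate, relaxed molecules of the two sides, in electronic energy at B3LYP-D3(BJ)/def2-SVP in the gas phase. The next two entries are a -61.3 kcal/mol reaction energy between the separate, relaxed molecules of the two sides, in electronic energy at M06-2X/6-31G(d)//B3LYP-D3(BJ)/def2-SVP in the gas phase and a -53.2 kcal/mol reaction energy between the separate, relaxed molecules of the two sides, in electronic energy at M06-2X/def2-TZVP//B3LYP-D3(BJ)/def2-SVP in the gas phase. Under them we write a -62.3 kcal/mol reaction energy between the separate, relaxed molecules of the two sides, in electronic energy at ωB97X-D/def2-SVP//B3LYP-D3(BJ)/def2-SVP in the gas phase and a -54.2 kcal/mol reaction energy between the separate, relaxed molecules of the two sides, in electronic energy at ωB97X-D/def2-TZVP//B3LYP-D3(BJ)/def2-SVP in the gas phase. The column closes with a -64.9 kcal/mol reaction energy between the separate, relaxed molecules of the two sides, in electronic energy at PBE0-D3(BJ)/def2-SVP//B3LYP-D3(BJ)/def2-SVP in the gas phase.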